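`C=C/[CH:5]=[CH:7]\[CH:3]=[CH:4]/[CH2:2]OC(C)(C)C>>C=C[CH2:5]/[CH:7]=[CH:3]\[CH:4]=[CH:2]\OC(C)(C)C`

`C=C/[CH:5]=[CH:7]\[CH:3]=[CH:4]/[CH2:2]C1CCC1>>C=C[CH2:5]/[CH:7]=[CH:3]\[CH:4]=[CH:2]\C1CCC1`

As drawn, from left to right, either reaction is a [1,5]-sigmatropic hydrogen shift.

The single change between the two structures is the group on C2: a tert-butoxy group, bound through its oxygen, in the tert-butoxy member, and a cyclobutyl group, bound through a ring carbon, in the cyclobutyl member. The cyclobutyl group is a saturated four-membered carbon ring. The rest of the two molecules is the same: a chain of seven carbons with three conjugated double bonds, and at its other end the methylene carbon C2, which carries H2. In both reactions the H2-C2 bond breaks and the H2-C5 bond forms, so H2 passes along the chain from C2 to C5. The double bonds shift with it: C2-C4 and C3-C7 each rise to a double bond, and C4-C3 and C7-C5 each drop to a single bond. The changed group therefore stands directly on an atom that loses a bond, and it stays on C2. In each product C5 is a methylene carbon between an untouched vinyl group and a conjugated diene running from C7 to C2. In the tert-butoxy member's product the oxygen stands on a carbon of a double bond; in the cyclobutyl member's product the ring does.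

One set of geometries, from the gas phase, serves both media; electronic energy and the level B3LYP-D3(BJ)/def2-SVP apply to every barrier here; a gap is called only where it is larger than 1.0 kcal/mol; either member's barrier starts from the reactant at its lowest located minimum.

The tert-butoxy member's barrier stands at 33.3 kcal/mol and the cyclobutyl member's at 39.7 kcal/mol in the gas phase; the tert-butoxy member's is the lower by 6.4 kcal/mol.

The tert-butoxy member comes to a barrier of 33.7 kcal/mol in a conductor-like polarizable continuum model of toluene, the cyclobutyl member to one of 40.2 kcal/mol: the two lie 6.5 kcal/mol apart, and the tert-butoxy member has the lower barrier.

Set against the gas phase, the conductor-like model of toluene moves the tert-butoxy member's barrier by +0.4 kcal/mol and the cyclobutyl member's by +0.5 kcal/mol; the cyclobutyl member's barrier less the tert-butoxy member's makes a gap of +6.4 kcal/mol before the change and of +6.5 kcal/mol after, a move of 0.1 kcal/mol.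

Among 243 counted pairs that 139 reactions of the class form, a gap moves by 0.1 kcal/mol in the median where a barrier moves by 0.3 kcal/mol (sizes alone), and by 0.2 kcal/mol or less in eight pairs of ten; the order that is called in the gas phase, in 113 pairs, stands in the conductor-like model of toluene in 109, is turned round in none and is too close to call in 4; the class's count takes in this pair too.

Should a further pair of this class come up, carry the gap over from the gas phase to the conductor-like model of toluene unchanged and allow 0.2 kcal/mol, which covers eight cases of ten; the barriers themselves move at least twice as far: 0.3 kcal/mol in the median against 0.1 kcal/mol; none of these numbers says how accurate the continuum model is.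

Worked on this pair: a move of 0.1 kcal/mol, within the allowance of 0.2 kcal/mol; the tert-butoxy member has the lower barrier in the gas phase and in the conductor-like model of toluene alike: the order holds.

How often such an estimate holds was counted on some computed cases of the class; for further cases it may hold less often.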